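What can be read off the drawing before any number is asked for? The starting structure `O=[C:8]1[O:1][CH2:2][C@H:7]1Cl` is a four-membered lactone ring. C8 is the carbonyl carbon and carries the outer oxygen. O1 is the ring oxygen, C2 is a methylene group, and C7 bears the chlorine and one hydrogen. The ring can be cut across in two ways.

In the loss of a ketene, `O=[C:8]1[O:1][CH2:2][C@H:7]1Cl>>O=[C:8]=[CH:7]Cl.[O:1]=[CH2:2]`, C7-C2 breaks and O1-C8 breaks. The chlorine then stays on the ketene `O=C=CCl`, and C2 leaves with O1 as `C=O`. In the loss of carbon dioxide, `O=[C:8]1[O:1][CH2:2][C@@H:7]1Cl>>O=[C:8]=[O:1].Cl[CH:7]=[CH2:2]`, C7-C8 breaks and C2-O1 breaks. C8 keeps both oxygens, and the chlorine ends up on the alkene `C=CCl`. The two paths are drawn from mirror images of the lactone, but either enantiomer can take either path.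

What would one say from the structures alone? The forecaster reasoned that the alkyl carbon-oxygen bond should be the weakest link of the ring. It thought that the carbon-carbon bond next to the carbonyl group would loosen readily, since the fragment set free should be an exceptionally stable linear molecule. The forecaster argued that the ketene route would have to break an acyl carbon-oxygen bond with partial double-bond character and a plain carbon-carbon bond. It reasoned that the ketene should be a poorly stabilised product and that this would feed back into the barrier. The chlorine was expected to widen the gap slightly. The forecaster expected that the loss of carbon dioxide would have the lower barrier, by a clear gap.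

To test this, an energy convention has to be fixed: what follows is electronic energy at ωB97M-V/def2-TZVP on geometries from B3LYP-D3(BJ)/def2-SVP in the gas phase wherever nothing else is named, with each barrier counted from the reactant at its lowest located minimum. On which path lies below: the blind forecast that the loss of carbon dioxide path would have the lower barrier holds: the barrier in electronic energy above the reactant at its lowest located minimum at ωB97M-V/def2-TZVP//B3LYP-D3(BJ)/def2-SVP in the gas phase on the loss of a ketene path, 59.1 kcal/mol, is higher than that on the loss of carbon dioxide path, 44.9 kcal/mol. The blind forecast of 8.0 kcal/mol for the gap by which the loss of carbon dioxide path would lie below the other, both barriers taken in electronic energy above the reactant at its lowest located minimum at ωB97M-V/def2-TZVP//B3LYP-D3(BJ)/def2-SVP in the gas phase, came out 6.2 kcal/mol too small.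

What does the direct comparison say? In the calculation, the barrier in electronic energy above the reactant at its lowest located minimum at ωB97M-V/def2-TZVP//B3LYP-D3(BJ)/def2-SVP in the gas phase of the loss of carbon dioxide path lies 14.2 kcal/mol below that of the loss of a ketene path, and the loss of carbon dioxide path is favoured over the loss of a ketene path, of the paths computed.

How do the saddle points look? A measure of progress is needed: by bond order is meant the Wiberg bond order in the IAO basis, at B3LYP-D3(BJ)/def2-SVP. The optimised saddle point of the ketene route shows C7-C2 at 2.37 Å and O1-C8 at 1.78 Å at the transition state of the loss of a ketene path. There C7-C2 has made 71% of its change in bond order, and O1-C8 has made 61% of its change in bond order. As to its position, the transition state of the loss of a ketene path is late.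

The other saddle point has C7-C8 at 1.88 Å and C2-O1 at 2.03 Å at the transition state of the loss of carbon dioxide path. Here C7-C8 has made 49% of its change in bond order, while C2-O1 has made 68% of its change in bond order. On the sequence, at the transition state of the loss of carbon dioxide path, C2-O1 is further along than C7-C8, and the transition state of the loss of carbon dioxide path is central.

Where do the two product sides lie? The computed answer is that the reaction energy in electronic energy between the separate, relaxed molecules of the two sides at ωB97M-V/def2-TZVP//B3LYP-D3(BJ)/def2-SVP in the gas phase on the loss of a ketene path, 41.6 kcal/mol, is higher than that on the loss of carbon dioxide path, -14.2 kcal/mol.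

Does the picture hang on the level of the energies? At the level of the geometries, the barrier in electronic energy above the reactant at its lowest located minimum at B3LYP-D3(BJ)/def2-SVP in the gas phase on the loss of a ketene path, 53.9 kcal/mol, is higher than that on the loss of carbon dioxide path, 41.3 kcal/mol.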